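What does the drawing alone commit us to? `FC(F)(F)[C:7]#[N+:3][CH-:6][C:8](C1CC1)=[O:1]>>FC(F)(F)[c:7]1[o:1][c:8](C2CC2)[cH:6][n:3]1` is the reaction to examine. C7 carries the trifluoromethyl group and is joined to N3 by a triple bond; N3 is bonded to C6, which bears one hydrogen and the formal negative charge, and C6 is bonded to C8, which holds the cyclopropyl ring and O1.

As drawn, from left to right, this step is a ring closure of a C-acyl nitrile ylide to an oxazole.

The product holds a five-membered ring. One new bond is drawn: C7-O1 forms. In the drawing, C8-O1 drops to a single bond, C7-N3 drops to a double bond and C6-C8 rises to a double bond. What must still be established is the shape of the saddle point, and nothing in the drawing gives it.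

How close are the two ring-closing atoms there? The calculation has C7-O1 at 2.42 Å at the transition state, set against C7-O1 at 1.36 Å at the product end of the path.

Charges are IAO charges and bond orders are Wiberg bond orders in the IAO basis, at B3LYP-D3(BJ)/def2-SVP. How far has the new bond come? C7-O1 has covered 13% of the way to its product bond order at the transition state, with C7-O1 with a bond order of 0.19. And the bonds around it? The same structure shows C8-O1 with a bond order of 1.68, C6-C8 with a bond order of 1.09 and C7-N3 with a bond order of 2.00.

Where does charge stand on the two atoms that meet? The reactant shows C7 with a charge of -0.04 e at the reactant end of the path and O1 with a charge of -0.44 e. The saddle point shows C7 with a charge of 0.02 e at the transition state and O1 with a charge of -0.43 e.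

Where, then, does this structure lie between reactant and product? The transition state is early.

How high is the climb to it, and how much does the answer depend on the method? Unless something else is named, an energy here is an electronic energy at ωB97M-V/def2-TZVP on geometries from B3LYP-D3(BJ)/def2-SVP in the gas phase and a barrier is counted from the reactant at its lowest located minimum. In the calculation, with the saddle point and the minima on both sides kept as optimised at B3LYP-D3(BJ)/def2-SVP, the barrier in electronic energy above the reactant at its lowest located minimum in the gas phase comes to 3.7 kcal/mol at B3LYP-D3(BJ)/def2-SVP, 3.8 kcal/mol at B3LYP/6-31G(d), 3.5 kcal/mol at B3LYP-D3(BJ)/6-31G(d), 4.3 kcal/mol at PBE0-D3(BJ)/def2-TZVP and 3.4 kcal/mol at ωB97M-V/def2-TZVP.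

Does a continuum medium alter the picture? The barrier, counted from the reactant at its lowest located minimum, moves by 1.0 kcal/mol on the way from the gas phase into the SMD (solvation model based on density) continuum model of acetonitrile, at B3LYP-D3(BJ)/def2-SVP, in electronic energy: the two values count as about the same.

Where does the step end? The calculation arrives at a reaction energy of -47.2 kcal/mol between the reactant and the product, each at its lowest located minimum, in electronic energy at ωB97M-V/def2-TZVP//B3LYP-D3(BJ)/def2-SVP in the gas phase.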